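Which groups sit at the reacting atoms of the step as drawn, `COc1ccc([CH:5]=[N+:7]=[N-:2])cc1.C[C:9]#[C:1]Br>>COc1ccc([C@H:5]2[N:7]=[N:2][C:9](C)=[C:1]2Br)cc1`?

As drawn, from left to right, this step is a 1,3-dipolar cycloaddition of a diazo compound to an alkyne.

What stands on the left? Two molecules. In the diazo compound, C5 carries one hydrogen and a para-methoxyphenyl group, and it is doubly bonded to N7. N7 bears a formal positive charge and is doubly bonded to the terminal N2, which bears a formal negative charge. In the alkyne, a triple bond joins C9 to C1; C9 carries a methyl group and C1 carries a bromine atom.

What stands on the right? One molecule with a ring of five atoms, running C5, N7, N2, C9, C1. It bears no formal charges. C5 is now bonded to four different partners: hydrogen, the para-methoxyphenyl group, N7 and C1. The product is drawn with one configuration at this carbon.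

Which bonds are new? Two bonds form. C5-C1 forms between the carbon with the para-methoxyphenyl group and the carbon with the bromine atom. N2-C9 forms between the terminal nitrogen and the carbon with the methyl group.

Which bonds are gone? The drawing shows no pair of bonded atoms coming apart. What disappears is multiple-bond character: C5-N7 drops to a single bond, and C1-C9 drops to a double bond.

One set of geometries, optimised at B3LYP-D3(BJ)/def2-SVP, serves both levels; each reaction energy is taken between the separate, relaxed molecules of the two sides; electronic energies in the gas phase are used throughout.

At B3LYP-D3(BJ)/def2-SVP this step's reaction energy is -54.7 kcal/mol; at B3LYP-D3(BJ)/def2-TZVP it is -50.8 kcal/mol: the reaction energy shifts by +3.9 kcal/mol.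

Within the class, over 479 counted steps, the median shift is +5.4 kcal/mol and eight of ten fall between +4.5 kcal/mol and +7.5 kcal/mol; this step is among those counted and lies under that span.

With a further step of this class in hand, the class's rule gives its reaction energy at B3LYP-D3(BJ)/def2-TZVP as the one at B3LYP-D3(BJ)/def2-SVP plus 5.4 kcal/mol, allowing 2.1 kcal/mol, that span's farthest reach from its median; it is the shift's spread that the margin measures: how near either level comes to the true value is another matter.

Worked on this step, -54.7 kcal/mol plus 5.4 kcal/mol makes -49.3 kcal/mol; the value computed at B3LYP-D3(BJ)/def2-TZVP is -50.8 kcal/mol; the difference, 1.5 kcal/mol, is inside the margin; since the margin is the span's longer side, a step beyond the end nearer the median can still lie inside it. This step's reaction energy is better taken from ωB97M-V/def2-TZVP, which on the same geometries gives -59.2 kcal/mol.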